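Bonds to make and break in `CO[C:7](/[CH:10]=[CH:9]\[CH:4]=[CH:8]/[CH:3]=[CH2:2])=[CH2:1]>>CO/[C:7]1=[CH:10]/[CH:9]=[CH:4]\[CH:8]=[CH:3]/[CH2:2][CH2:1]1`, for my own reference. C2-C1 is the one new bond, and it joins the two ends of the chain. No bond breaks outright. C2-C3, C7-C1, C9-C10 and C8-C4 each drop to a single bond, while C3-C8, C4-C9 and C10-C7 each rise to a double bond. The methoxy group stays on C7 throughout. The drawn product has one eight-membered ring.

As drawn, from left to right, this step is an 8 pi electrocyclic ring closure of an octatetraene. The barrier is counted from the lowest conformer of the tetraene; the reactant end of the computed path is a coiled form of the chain that lies above that conformer, so the small height over that end is not the barrier of the reaction.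

Open questions for me: how high is the saddle point over the starting material, and does that height stay put when the kind of energy changes? From which minimum does the count start, and how does the answer depend on it? And where does the step end up relative to its start?

For all that comes next, the setting, unless another is named: electronic energy, ωB97M-V/def2-TZVP//B3LYP-D3(BJ)/def2-SVP, the gas phase, with a barrier measured from the reactant at its lowest located minimum. The closure faces a barrier of 16.5 kcal/mol in electronic energy above the reactant at its lowest located minimum at ωB97M-V/def2-TZVP//B3LYP-D3(BJ)/def2-SVP in the gas phase. That bare number is where my ladder of energies starts.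

Zero-point energy is the vibrational energy that a molecule keeps even in its lowest vibrational state. With that term included, the saddle point stands at a barrier of 16.9 kcal/mol in electronic energy with zero-point energy above the reactant at its lowest located minimum at ωB97M-V/def2-TZVP//B3LYP-D3(BJ)/def2-SVP in the gas phase. Going from electronic energy to electronic energy with zero-point energy at B3LYP-D3(BJ)/def2-SVP in the gas phase moves the barrier, counted from the reactant at its lowest located minimum, by 0.4 kcal/mol: the two values count as about the same.

Enthalpy is the next rung, and here the closure has a barrier of 16.0 kcal/mol in enthalpy above the reactant at its lowest located minimum at ωB97M-V/def2-TZVP//B3LYP-D3(BJ)/def2-SVP in the gas phase. Going from electronic energy to enthalpy at B3LYP-D3(BJ)/def2-SVP in the gas phase moves the barrier, counted from the reactant at its lowest located minimum, by 0.5 kcal/mol: the two values count as about the same.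

Free energy is the rung after that, and the harmonic treatment gives a barrier of 18.7 kcal/mol in free energy (harmonic, 1 atm) above the reactant at its lowest located minimum at ωB97M-V/def2-TZVP//B3LYP-D3(BJ)/def2-SVP in the gas phase. Going from electronic energy to free energy (harmonic, 1 atm) at B3LYP-D3(BJ)/def2-SVP in the gas phase raises the barrier, counted from the reactant at its lowest located minimum, by 2.2 kcal/mol.

Treating the low modes after Grimme is the next change, and it gives a barrier of 18.1 kcal/mol in free energy (low modes after Grimme, 1 atm) above the reactant at its lowest located minimum at ωB97M-V/def2-TZVP//B3LYP-D3(BJ)/def2-SVP in the gas phase. Going from electronic energy to free energy (low modes after Grimme, 1 atm) at B3LYP-D3(BJ)/def2-SVP in the gas phase raises the barrier, counted from the reactant at its lowest located minimum, by 1.6 kcal/mol.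

The top of the ladder is the standard state. Taken to the other standard state, the harmonic treatment stands at a barrier of 18.7 kcal/mol in free energy (harmonic, 1 M) above the reactant at its lowest located minimum at ωB97M-V/def2-TZVP//B3LYP-D3(BJ)/def2-SVP in the gas phase. The Grimme treatment on that same standard state stands at a barrier of 18.1 kcal/mol in free energy (low modes after Grimme, 1 M) above the reactant at its lowest located minimum at ωB97M-V/def2-TZVP//B3LYP-D3(BJ)/def2-SVP in the gas phase.

From where is each of these counted? Up to here the zero has stayed the reactant conformer named in the setting. The reactant end of the path is a starting point of its own, and from there the calculation has a barrier of 7.1 kcal/mol in electronic energy above the minimum at the reactant end of the path at ωB97M-V/def2-TZVP//B3LYP-D3(BJ)/def2-SVP in the gas phase.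

Now to where the step leads. The closure has a reaction energy that comes to -22.0 kcal/mol in electronic energy between the minima at the two ends of the path at ωB97M-V/def2-TZVP//B3LYP-D3(BJ)/def2-SVP in the gas phase. The step shows a reaction energy that comes to -20.4 kcal/mol in electronic energy between the minima at the two ends of the path at B3LYP-D3(BJ)/def2-SVP in the gas phase.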